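Read the groups off the drawing before anything else: `CC(C)(C)/[C:2](=[N:8]\C)[C:9](C)=[N+:1]=[N-:7]>>CC(C)(C)[c:2]1[n:8](C)[n:7][n:1][c:9]1C`. On the left, C2 carries the tert-butyl group and a double bond to N8, and N8 carries a methyl group. Right beside C2, joined to it by a single bond, sits C9 with a methyl group of its own and the diazo unit: C9 is double-bonded to N1, and N1 is double-bonded to the end nitrogen N7. What about formal charges? N1 has the positive one and N7 the negative one. Now look at the right-hand side. As drawn, one bond forms, N8-N7, and it closes a five-membered ring. As drawn, from left to right, this step is a ring closure of an alpha-diazoimine to a 1,2,3-triazole.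

Where were the structures found? The saddle point and the minima on both sides were optimised at B3LYP-D3(BJ)/def2-SVP in the gas phase, and every other level you meet today is a single point on those geometries. Unless something else is named, an energy here is an electronic energy at B3LYP-D3(BJ)/def2-SVP in the gas phase, and a barrier is counted from the reactant at its lowest located minimum. Two questions are open for you now. How far does the barrier differ from level to level? And what does each level give for the energy between the two sides?

Take the shifts before the barriers. To start, in electronic energy in the gas phase, the change from B3LYP-D3(BJ)/def2-SVP to B3LYP-D3(BJ)/def2-TZVP//B3LYP-D3(BJ)/def2-SVP moves the barrier, counted from the reactant at its lowest located minimum, by 0.1 kcal/mol, which counts as about the same. Next, in electronic energy in the gas phase, the change from B3LYP-D3(BJ)/def2-SVP to PBE0-D3(BJ)/def2-SVP//B3LYP-D3(BJ)/def2-SVP moves the barrier, counted from the reactant at its lowest located minimum, by 0.1 kcal/mol, which counts as about the same. Then, in electronic energy in the gas phase, the change from B3LYP-D3(BJ)/def2-SVP to B3LYP/6-31G(d)//B3LYP-D3(BJ)/def2-SVP moves the barrier, counted from the reactant at its lowest located minimum, by 0.1 kcal/mol, which counts as about the same. Finally, in electronic energy in the gas phase, the change from B3LYP-D3(BJ)/def2-SVP to M06-2X/6-31G(d)//B3LYP-D3(BJ)/def2-SVP raises the barrier, counted from the reactant at its lowest located minimum, by 1.2 kcal/mol.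

What are the barriers themselves, then? The geometry's own level gives a barrier in electronic energy above the reactant at its lowest located minimum at B3LYP-D3(BJ)/def2-SVP in the gas phase that comes to 8.4 kcal/mol. Next you read a barrier in electronic energy above the reactant at its lowest located minimum at B3LYP-D3(BJ)/def2-TZVP//B3LYP-D3(BJ)/def2-SVP in the gas phase that comes to 8.5 kcal/mol. Then comes a barrier in electronic energy above the reactant at its lowest located minimum at PBE0-D3(BJ)/def2-SVP//B3LYP-D3(BJ)/def2-SVP in the gas phase that comes to 8.5 kcal/mol. After that stands a barrier in electronic energy above the reactant at its lowest located minimum at B3LYP/6-31G(d)//B3LYP-D3(BJ)/def2-SVP in the gas phase that comes to 8.5 kcal/mol. The list closes with a barrier in electronic energy above the reactant at its lowest located minimum at M06-2X/6-31G(d)//B3LYP-D3(BJ)/def2-SVP in the gas phase that comes to 9.6 kcal/mol.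

Now turn to the two ends of the step, the open-chain diazo compound and the triazole, and keep the same order. The geometry's own level gives a reaction energy in electronic energy between the separate, relaxed molecules of the two sides at B3LYP-D3(BJ)/def2-SVP in the gas phase that comes to -31.8 kcal/mol. Next you read a reaction energy in electronic energy between the separate, relaxed molecules of the two sides at B3LYP-D3(BJ)/def2-TZVP//B3LYP-D3(BJ)/def2-SVP in the gas phase that comes to -30.4 kcal/mol. Then comes a reaction energy in electronic energy between the separate, relaxed molecules of the two sides at PBE0-D3(BJ)/def2-SVP//B3LYP-D3(BJ)/def2-SVP in the gas phase that comes to -38.1 kcal/mol. After that stands a reaction energy in electronic energy between the separate, relaxed molecules of the two sides at B3LYP/6-31G(d)//B3LYP-D3(BJ)/def2-SVP in the gas phase that comes to -33.0 kcal/mol. The list closes with a reaction energy in electronic energy between the separate, relaxed molecules of the two sides at M06-2X/6-31G(d)//B3LYP-D3(BJ)/def2-SVP in the gas phase that comes to -37.2 kcal/mol.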